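A: Look at the groups around the reacting atoms in `N(C(c1c(c2c(s1)cc(cc2)Cl)Cl)=O)(C[CH:3]=[CH2:5])c1[c:9]c[nH]c(n1)=O>>n1c(=O)[nH]c[c:9]2[CH2:5][CH:3]CN(c21)C(=O)c1sc2c(ccc(Cl)c2)c1Cl`. C9 is a carbon of the pyrimidinone ring, drawn as the radical centre, and its ring neighbour carries the amide nitrogen. That nitrogen bears the allyl group, whose alkene carbons are C3 and C5, and the carbonyl group of the chlorinated benzothiophene. C5 is the terminal carbon, with two hydrogens.

B: Which bonds change?

A: C5-C9 forms and C5-C3 becomes a single bond. The product carries its radical centre on C3. In kind, the step is a closure of a six-membered ring by an aryl radical on an allyl group.

B: What would one expect from the structures alone?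

A: The forecaster reasoned that the radical on C9 should be very reactive, with a small intrinsic barrier to addition. It argued that the short tether should make it hard for C5 to approach the radical orbital at a good angle. It also reasoned that the carbonyl group on nitrogen should force the allyl arm to rotate into a folded arrangement. Those two costs were expected to lift the barrier above that of an unconstrained addition. The forming bond should be long at the saddle point, though somewhat shortened by the tether.

B: How long is the forming bond at the saddle point?

A: The computed structure shows a C5-C9 distance of 2.35 Å in the transition structure, beside C5-C3 measuring 1.34 Å at the saddle. The guess of 2.30 Å for C5-C9 turned out 0.05 Å too short.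

B: And in the reactant and the product?

A: The reactant has a C5-C3 separation of 1.32 Å at the reactant end. The product has C5-C9 measuring 1.50 Å at the path's end, along with a C5-C3 length of 1.49 Å at the path's product end.

B: How large is the barrier?

A: Geometries and energies were taken from OrbMol v2 (a neural network potential). Barriers start from the path's first minimum, in gas-phase electronic energy. The computation returns a 5.8 kcal/mol barrier. The blind guess of 7.5 kcal/mol for the barrier proved 1.7 kcal/mol too high. The path began from a single initial conformer.

B: Where does the step finish in energy?

A: The closure of the ring carries a -42.4 kcal/mol reaction energy, from start to end of the path. The potential approximates ωB97M-V with def2-TZVPD.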